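On seeing `N#CCNC=O`, the forecaster thought of a formyl group that would swing from the amide nitrogen across to the nitrogen of the cyano group. The labelled reaction is `O=[CH:2][NH:8][CH2:6][C:4]#[N:1]>>[NH:8]=[CH2:6].O=[CH:2][N+:1]#[C-:4]`. Read from the structures, C2-N1 forms, C2-N8 breaks and C6-C4 breaks, and the five atoms C2, N8, C6, C4 and N1 make up the ring of the transition state. The fragments left are `C=N` and `[C-]#[N+]C=O`.

The forecaster reasoned that the amide bond would be costly to weaken. It thought that the nitrogen of the cyano group would be a poor nucleophile, and that the linear cyano group would have to bend to reach the formyl carbon. The forecaster judged the carbon-carbon bond to the cyano group to be an ordinary strong single bond. It held that the products would be much less stable than the reactant, so the transition state was expected to sit late. From a late saddle point the forecaster inferred that the new bond to the formyl carbon should already be fairly short, and that the carbon-carbon bond should be stretched past its normal length. On the same reasoning the barrier was expected to be high.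

The geometry comes next. The calculation starts from a C6-C4 distance of 1.47 Å at the reactant end of the path and a C2-N8 distance of 1.37 Å. At the saddle point it gives 2.09 Å for C2-N1 and 2.77 Å for C6-C4 and 1.56 Å for C2-N8 at the transition state, and the path ends with a C2-N1 distance of 1.41 Å at the product end of the path. How far has each bond changed there? For what follows, the bond orders are of Wiberg's kind, in the IAO basis and the charges are IAO charges, at B3LYP-D3(BJ)/def2-SVP. The calculation finds a bond order of 0.08 for C6-C4 at the transition state and a bond order of 0.29 for C2-N1. In terms of progress, C6-C4 has covered 92% of the way to its product bond order, while C2-N1 has covered 29% of the way to its product bond order. For the amide bond, C2-N8 has covered 38% of the way to its product bond order. As for the sequence, along the path C6-C4 changes before C2-N8, and along the path C2-N1 and C2-N8 change together. Along the path the bonds change in one stage. The departing cyano carbon carries a charge of 0.12 e on C4 at the reactant end of the path and a charge of -0.29 e on C4 at the transition state. The calculation also gives a synchronicity of 0.63 at the transition state, and on average the three forming and breaking bonds stand at 53% of their change in bond order at the transition state.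

The energies need a convention: barriers are counted from the minimum at the reactant end of the path; unless something else is named they are given in electronic energy, in the gas phase, at M06-2X/def2-TZVP//B3LYP-D3(BJ)/def2-SVP. The calculation gives a 79.9 kcal/mol barrier in electronic energy above the minimum at the reactant end of the path at M06-2X/def2-TZVP//B3LYP-D3(BJ)/def2-SVP in the gas phase. Beside it stands a reaction energy of 51.3 kcal/mol in electronic energy between the minima at the two ends of the path at M06-2X/def2-TZVP//B3LYP-D3(BJ)/def2-SVP in the gas phase.

The guesses can now be taken one by one. For the forming bond, the blind forecast of 1.80 Å for C2-N1 at the transition state came out 0.29 Å too short. For the carbon-carbon bond, the forecast of 2.05 Å for C6-C4 came out 0.72 Å too short. On the place of the saddle point along the path, the blind forecast that the transition state would be late does not hold: the saddle point is central. On the energy, the blind forecast of 68.0 kcal/mol for the barrier in electronic energy above the minimum at the reactant end of the path at M06-2X/def2-TZVP//B3LYP-D3(BJ)/def2-SVP in the gas phase came out 11.9 kcal/mol too low.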